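A: The forecaster could see the structures and the list of bonds that change. It could see no computed energy, length or bond order. The reaction as drawn is `COC(=O)[C:1]1=[C:3](C)[C:2](=[O:8])[C:7](=[O:10])[O:5]1>>COC(=O)[C:1]([C:3](C)=[C:2]=[O:8])=[O:5].[C-:7]#[O+:10]`.

A: As drawn, from left to right, this step is a loss of carbon monoxide from a furan-2,3-dione to an alpha-oxoketene.

B: Walk through the ring for me. Which atoms are in it?

A: It has five members: C1, C3, C2, C7 and O5. C1 bears the ester group and C3 bears the methyl group. C2 carries O8, and C7 carries O10.

B: And what has to happen to that ring?

A: O5-C7 and C7-C2 break, so C7 leaves with O10 as carbon monoxide. In the open fragment O5-C1 rises to a double bond and C2-C3 rises to a double bond, while C3-C1 drops to a single bond; in the departing unit C7-O10 rises to a triple bond. C2 ends up as the central ketene carbon.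

B: What did the forecaster make of the cost of all this?

A: The forecaster argued that breaking two ring bonds to release a small stable molecule would be costly. It also assumed that the step would take energy overall.

B: And the two breaking bonds, taken one at a time?

A: The forecaster judged C7-C2 to be the weaker bond, joining two carbonyl carbons. It expected that bond to be the longer of the two at the saddle point. The forecaster thought O5-C7 would keep some ester character and would stretch less.

B: What look did it give the transition state?

A: The forecaster concluded from the long carbon-carbon separation and the energy cost that the transition state would be late.

B: Then on to the calculation. How high is the climb?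

A: Barriers are counted from the minimum at the reactant end of the path; unless something else is named they are given in electronic energy, in the gas phase, at ωB97M-V/def2-TZVP//B3LYP-D3(BJ)/def2-SVP. The calculation gives a 32.2 kcal/mol barrier in electronic energy above the minimum at the reactant end of the path at ωB97M-V/def2-TZVP//B3LYP-D3(BJ)/def2-SVP in the gas phase. The blind forecast of 31.0 kcal/mol for the barrier in electronic energy above the minimum at the reactant end of the path at ωB97M-V/def2-TZVP//B3LYP-D3(BJ)/def2-SVP in the gas phase came out 1.2 kcal/mol too low, which counts as a hit.

B: And how do the two ends of the path compare?

A: The step carries a reaction energy of 15.6 kcal/mol in electronic energy between the minima at the two ends of the path at ωB97M-V/def2-TZVP//B3LYP-D3(BJ)/def2-SVP in the gas phase.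

B: Take the carbon-oxygen bond in the ring next.

A: The optimised reactant has O5-C7 at 1.38 Å at the reactant end of the path, and the saddle point has O5-C7 at 2.12 Å at the transition state. The forecast of 1.80 Å for O5-C7 came out 0.32 Å too short.

B: And the carbon-carbon bond to C7?

A: Computed, the ring has C7-C2 at 1.56 Å at the reactant end of the path, and the saddle point has C7-C2 at 2.09 Å at the transition state. The forecast of 2.10 Å for C7-C2 came out 0.01 Å too long, which counts as a hit.

B: Lengths give one view of the saddle point. What is the other?

A: Charges are IAO charges and bond orders are Wiberg bond orders in the IAO basis, at B3LYP-D3(BJ)/def2-SVP. The bond order of O5-C7 at the transition state, 0.22, is smaller than that of C7-C2, 0.35.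

B: What about the bonds that stay?

A: On the ketene side the saddle point has C2-C3 with a bond order of 1.41 at the transition state and C2-O8 with a bond order of 1.96. Around C1 it has O5-C1 with a bond order of 1.60 and C3-C1 with a bond order of 1.21. The departing unit has C7-O10 with a bond order of 2.41.

B: Where does the charge sit?

A: The departing carbon has 0.47 e on C7 at the reactant end of the path, then 0.27 e on C7 at the transition state. The ring oxygen has -0.30 e on O5 at the reactant end of the path, then -0.39 e on O5 at the transition state.

B: So how far along are the two breaking bonds?

A: O5-C7 has covered 79% of the way to its product bond order, and C7-C2 has covered 60% of the way to its product bond order. At the transition state, O5-C7 is further along than C7-C2. Along the path O5-C7 changes before C7-C2, and along the path the bonds change in one stage. On average the two breaking bonds stand at 70% of their change in bond order at the transition state. The blind forecast that the transition state would be late holds: the saddle point is late.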